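`CO/[CH:9]=[CH:3]/[CH:7]=[CH2:5].C[N:1]=[O:2]`

Two bonds have to be made in this reaction and none has to be broken outright: C5-N1 forms between the methylene end of the diene and the nitrogen of the partner, and C9-O2 forms between the opposite end of the diene and the partner's oxygen. Four further bonds change their order: C5-C7 drops to a single bond, C3-C9 drops to a single bond, N1-O2 drops to a single bond, and C7-C3 rises to a double bond. In labelled form the reaction is `CO/[CH:9]=[CH:3]/[CH:7]=[CH2:5].C[N:1]=[O:2]>>CO[C@H:9]1[CH:3]=[CH:7][CH2:5][N:1](C)[O:2]1`.

The diene is `CO/[CH:9]=[CH:3]/[CH:7]=[CH2:5]`, a chain of four carbons running C5, C7, C3, C9, with a double bond drawn at each end of the chain and a single bond in the middle. C5 is an unsubstituted methylene end. C9 carries one hydrogen and a methoxy group, joined through the oxygen of that group, and as drawn the methoxy group and the rest of the chain stand trans across the double bond at C9. C7 and C3 each carry one hydrogen and no substituent. The partner is nitrosomethane, `C[N:1]=[O:2]`: N1 is doubly bonded to O2 and carries a methyl group, and O2 carries nothing else. The reacting atoms form a ring of six atoms at the transition state, and the approach taken here is exo.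

The product is `CO[C@H:9]1[CH:3]=[CH:7][CH2:5][N:1](C)[O:2]1`, a ring of six atoms running O2, N1, C5, C7, C3, C9 and back to O2. Oxygen and nitrogen stand side by side in this ring. The methyl group remains on N1, which is now bonded to C5 as well as to O2. The methoxy group remains on C9, now a saturated ring carbon that bears two oxygens, O2 and that of the methoxy group, and it is a stereocentre, drawn as a single configuration. C5 is a ring methylene next to N1, and the ring's one carbon-carbon double bond lies between C3 and C7.

For this reaction's class there is a card, counted over 54 reactions that we computed ourselves; as drawn, each is a hetero-Diels-Alder reaction of a diene with a heterodienophile, and each has a path that joins its two ends; all of them are computed here along the path that takes the exo approach, form pairings other than those of a cyclopentadiene, a furan, butadiene or a 1-substituted open-chain diene with an aliphatic aldehyde, and have 7 to 10 non-hydrogen atoms in all. The level is ωB97M-V/def2-TZVP//B3LYP-D3(BJ)/def2-SVP in the gas phase, the energies are electronic, and a barrier counts from the separated molecules. The card's barriers have a median of 22.3 kcal/mol; eight of ten lie between 19.9 kcal/mol and 29.4 kcal/mol. With each member left out in turn, the median of the others misses its barrier by 2.8 kcal/mol on the mean and comes within two kcal/mol for 52% of them. For this reaction the estimate, the median of the other members, is 22.3 kcal/mol. Its calculated barrier is 19.7 kcal/mol. Among the card's barriers this one lies under the lower end of the span that holds eight of ten. At 2.6 kcal/mol too high, the estimate's miss is about as large as the card's mean error of 2.8 kcal/mol. At the saddle point, C5-N1 measures 1.74 Å to 2.08 Å in eight of ten of the card's reactions, 1.95 Å by the card's estimate and 1.95 Å in the calculation; C9-O2 measures 2.00 Å to 2.30 Å in eight of ten of the card's reactions, 2.19 Å by the card's estimate and 2.26 Å in the calculation. By how far its bonds have changed, this is an early transition state.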